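Which bonds change in this step, and where does its barrier stand among the steps of its class? The groups on the reacting atoms can be read off the reaction as drawn, `CC[S@:5](=O)[O:7][CH2:4][C:1]#[C:9]c1ccc(OC)cc1>>CC[S@:5](=O)(=[O:7])[C:9](c1ccc(OC)cc1)=[C:1]=[CH2:4]`. The step drawn here, read from left to right, is a [2,3] rearrangement of a propargyl sulfinate to an allenyl sulfone.

In the sulfinate, S5 bears an ethyl group, a doubly bonded oxygen and O7, and it is drawn as a stereocentre. O7 is singly bonded to S5 and to C4, a methylene carbon whose other neighbour among the heavy atoms is C1. C1 and C9 are the two carbons of the triple bond. C9 bears a phenyl ring with a methoxy group para to the alkyne, and C1 has no substituent beyond C4 and C9. One bond forms and one breaks as drawn: C9-S5 forms and C4-O7 breaks. O7 is bound to S5 alone in the sulfone, where O7-S5 rises to a double bond. C1-C4 rises to a double bond, and C9-C1 goes from triple to double. C1 is the middle carbon of the allene, with C4 as its methylene end. C9 is the substituted end and carries the aryl group and S5. S5 holds an ethyl group, two doubly bonded oxygens and C9. At the saddle point the reacting atoms S5, O7, C4, C1 and C9 form a ring of five atoms.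

As its zero a barrier has the reactant at its lowest located minimum; the geometries are those optimised in the gas phase, and a solvent model enters by single-point energies on them; all barriers rest on electronic energies from B3LYP-D3(BJ)/def2-SVP. The barrier of this step is 34.0 kcal/mol in the gas phase, 33.2 kcal/mol in a conductor-like polarizable continuum model of toluene, a shift of -0.8 kcal/mol with the change of medium. Among the steps counted for the class, 79 in all, the shifts centre on a median of -1.0 kcal/mol, with eight of ten inside -1.6 kcal/mol to -0.7 kcal/mol; this step belongs to those counted and lies within that span. As for a further step of this class, the barrier in the conductor-like model of toluene is estimated as the one in the gas phase less 1.0 kcal/mol, plus or minus 0.6 kcal/mol, the farthest that the span runs from its median; the margin takes up the spread of the shift: how near a continuum model comes to a real solvent is another matter; at 0.6 kcal/mol the margin is over half of the median's 1.0 kcal/mol: the rule says which way the barrier shifts rather than how far. This step's barrier by the rule is 34.0 kcal/mol less 1.0 kcal/mol, which is 33.0 kcal/mol, while the conductor-like model of toluene gives 33.2 kcal/mol, and that leaves 0.2 kcal/mol, inside the margin; with nothing taken off the gap would be 0.8 kcal/mol.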